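Let us put `C[Se@@:2](=[O:1])[CH2:4][CH2:7]C(F)(F)F` on the board and read what sits where. Se2 carries a methyl group, the oxygen O1 and the methylene carbon C4. C4 is joined to C7, and C7 bears the trifluoromethyl group and the hydrogen H7. On the other side of the arrow we have `C[Se]O` and `C=CC(F)(F)F`. The labelled scheme is `C[Se@@:2](=[O:1])[CH2:4][CH2:7]C(F)(F)F>>C[Se:2][OH:1].FC(F)(F)[CH:7]=[CH2:4]`.

Now we go through the bonds. H7-O1 forms. H7-C7 breaks, and C4-Se2 breaks. C7-C4 rises to a double bond, and Se2-O1 drops to a single bond. We trace the reacting atoms around at the saddle point: O1, Se2, C4, C7, H7 and back to O1, a ring of five atoms. The hydrogen passes from carbon to oxygen inside one molecule, and two molecules leave.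

Before any energy goes on the board we fix our convention: the level is B3LYP-D3(BJ)/def2-SVP in the gas phase and the energies are given in electronic energy, unless something else is named; a barrier is counted from the reactant at its lowest located minimum. The saddle point and the minima on both sides were optimised at that level, and the three other levels are single points on those structures.

What do we want to know? How does the barrier of this one step differ when we pass from the geometry's own level to each of the three others? Which way does each shift go, and by how much? We take the levels by their names, one after another.

We begin with the shifts. As the opening entry, set against B3LYP-D3(BJ)/def2-SVP, M06-2X/6-31G(d)//B3LYP-D3(BJ)/def2-SVP raises the barrier, counted from the reactant at its lowest located minimum, by 4.2 kcal/mol, both in electronic energy in the gas phase. For the next level on our board, set against B3LYP-D3(BJ)/def2-SVP, M06-2X/def2-TZVP//B3LYP-D3(BJ)/def2-SVP raises the barrier, counted from the reactant at its lowest located minimum, by 5.0 kcal/mol, both in electronic energy in the gas phase. For the remaining level, set against B3LYP-D3(BJ)/def2-SVP, ωB97M-V/def2-TZVP//B3LYP-D3(BJ)/def2-SVP raises the barrier, counted from the reactant at its lowest located minimum, by 6.2 kcal/mol, both in electronic energy in the gas phase.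

With the shifts written down, we ask how high the barrier itself stands at each level, in the same order. We start from a 15.7 kcal/mol barrier in electronic energy above the reactant at its lowest located minimum at B3LYP-D3(BJ)/def2-SVP in the gas phase. Beside it we write a 19.9 kcal/mol barrier in electronic energy above the reactant at its lowest located minimum at M06-2X/6-31G(d)//B3LYP-D3(BJ)/def2-SVP in the gas phase. Next in the column comes a 20.7 kcal/mol barrier in electronic energy above the reactant at its lowest located minimum at M06-2X/def2-TZVP//B3LYP-D3(BJ)/def2-SVP in the gas phase. The column closes with a 21.9 kcal/mol barrier in electronic energy above the reactant at its lowest located minimum at ωB97M-V/def2-TZVP//B3LYP-D3(BJ)/def2-SVP in the gas phase.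

And what of the two sides of the arrow, reactant against the two separate products? The calculation finds a reaction energy in electronic energy between the separate, relaxed molecules of the two sides at B3LYP-D3(BJ)/def2-SVP in the gas phase that comes to 6.0 kcal/mol. The next line of the board holds a reaction energy in electronic energy between the separate, relaxed molecules of the two sides at M06-2X/6-31G(d)//B3LYP-D3(BJ)/def2-SVP in the gas phase that comes to 4.9 kcal/mol. Under it we enter a reaction energy in electronic energy between the separate, relaxed molecules of the two sides at M06-2X/def2-TZVP//B3LYP-D3(BJ)/def2-SVP in the gas phase that comes to 3.6 kcal/mol. Our final line is a reaction energy in electronic energy between the separate, relaxed molecules of the two sides at ωB97M-V/def2-TZVP//B3LYP-D3(BJ)/def2-SVP in the gas phase that comes to 4.5 kcal/mol.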